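Exam question: follow the reaction `CC(C)(C)[C@H]1[C@H]([N+](=O)[O-])[C@@H:5]2[CH:7]=[CH:3][C@H:2]1[N:9]=[N:1]2>>CC(C)(C)[C@H]1[C@H]([N+](=O)[O-])[CH:5]=[CH:7][CH:3]=[CH:2]1.[N:9]#[N:1]` along its path, and state how high its barrier is and where its transition state lies.

The answer begins at the reactant end of the path, with the structure as drawn. A ring of six carbons holds C2, C3, C7 and C5 in a row, and two further carbons close it. C3 and C7 share the double bond of this ring. A bridge of two doubly bonded nitrogen atoms, N9 and N1, spans the ring from C2 to C5, so C2 and C5 are bridgeheads joined by three bridges of two atoms each. C2 is bonded to the carbon with the tert-butyl group, and C5 to the carbon with the nitro group. These two substituents stand on carbons that carry no label, and their bonds are drawn alike on both sides.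

As drawn, from left to right, this step is a retro-Diels-Alder loss of dinitrogen from the bicyclic adduct of an azine and an alkene.

Two bonds break, C2-N9 and N1-C5. N9 and N1 leave as `[N:9]#[N:1]`, and N9-N1 becomes its triple bond. In the drawn ring, C7-C3 drops to a single bond, while C2-C3 and C5-C7 each rise to a double bond. What stays behind is `CC(C)(C)[C@@H]1C=CC=C[C@H]1[N+](=O)[O-]`, a ring of six carbons with two double bonds.

For the energies, barriers are counted from the minimum at the reactant end of the path; unless something else is named they are given in electronic energy, in the gas phase, at B3LYP-D3(BJ)/def2-SVP. For the bonds, by bond order is meant the Wiberg bond order in the IAO basis, by charge the IAO charge.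

C2-N9 and N1-C5 are the pair to read along the path: at 1% of the stretch of the path in which the bonds change the electronic energy at B3LYP-D3(BJ)/def2-SVP in the gas phase is 1.4 kcal/mol above the minimum at the reactant end of the path, with C2-N9 at 1.56 Å (bond order 0.89), N1-C5 at 1.60 Å (0.86).

How high is the climb? The calculation gives a 6.7 kcal/mol barrier in electronic energy above the minimum at the reactant end of the path at B3LYP-D3(BJ)/def2-SVP in the gas phase. Beside it stands a 10.1 kcal/mol barrier in electronic energy above the minimum at the reactant end of the path at ωB97M-V/def2-TZVP//B3LYP-D3(BJ)/def2-SVP in the gas phase.

Where does the transition state lie? The transition state lies at 25% of the stretch of the path in which the bonds change.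

How much of their change in bond order have C2-N9 and N1-C5 made at that saddle point? The two breaking bonds have made 36% of their change in bond order at the transition state, on average: by that measure (under 40% early, over 60% late) it is early; where it lies on the way, in per cent of the stretch, is another measure.

The path runs in one stage.

Past the transition state, the pair C2-N9 and N1-C5 is the one to read again: at 74% of the stretch of the path in which the bonds change the electronic energy at B3LYP-D3(BJ)/def2-SVP in the gas phase is 14.7 kcal/mol below the minimum at the reactant end of the path, with C2-N9 at 2.31 Å (bond order 0.11), N1-C5 at 2.32 Å (0.11).

At 74% of that stretch the path is not yet at its end: the energy there lies 23.0 kcal/mol above the minimum at the product end of the path. The step as a whole comes out with a reaction energy of -37.7 kcal/mol in electronic energy between the minima at the two ends of the path at B3LYP-D3(BJ)/def2-SVP in the gas phase.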